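Which groups sit on or next to the reacting atoms of this step, `[CH2:2]=[N+:8]=[N-:3].O=[N+]([O-])c1cccc([C:4]#[CH:9])c1>>O=[N+]([O-])c1cccc([C:4]2=[CH:9][N:3]=[N:8][CH2:2]2)c1`?

As drawn, from left to right, this step is a 1,3-dipolar cycloaddition of a diazo compound to an alkyne.

What does each partner bring? The diazo compound is a chain of three atoms. C2 is a methylene end with two hydrogens, double-bonded to N8, and N8 carries the formal positive charge. N3, the other end of the chain, carries the formal negative charge. The second partner is a terminal alkyne: C9 bears one hydrogen, and C4 bears a benzene ring. That benzene ring has a nitro group meta to C4.

Which bonds are made? Two bonds form, both between the partners. C2-C4 joins the methylene carbon to the alkyne carbon that bears the benzene ring, and N3-C9 joins the terminal nitrogen to the alkyne carbon that bears the hydrogen.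

What becomes of the multiple bonds at the reacting atoms? C2-N8 drops to a single bond. C4-C9, triple in the alkyne, is a double bond in the product.

What does the product hold? C4, C9, N3, N8 and C2 form one ring, and N8 and N3 carry no formal charge.

Every structure stays as optimised in the gas phase; a solvent model changes the energy alone; the zero of every barrier is the separated molecules; barriers are told in electronic energy, at B3LYP-D3(BJ)/def2-SVP.

For this step a barrier of 14.7 kcal/mol in a conductor-like polarizable continuum model of acetonitrile stands beside one of 13.8 kcal/mol in the SMD (solvation model based on density) continuum model of acetonitrile; that makes a shift of -0.9 kcal/mol.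

Among the steps counted for the class, 520 in all, the shift of the barrier has -0.8 kcal/mol as its median and -1.3 kcal/mol to -0.2 kcal/mol as the span of eight in ten; this step, itself counted, lies within that span.

With a further step of the class in view, take 0.8 kcal/mol off the value in the conductor-like model of acetonitrile, and the result estimates that step's barrier in the SMD model of acetonitrile, plus or minus 0.6 kcal/mol, the farthest that the span runs from its median; such a margin leaves each model's own error aside; the margin of this class is larger than half of its median shift (0.6 kcal/mol against 0.8 kcal/mol): in eight of ten counted steps the barrier shifts the same way, by -1.3 kcal/mol at one end and -0.2 kcal/mol at the other.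

Taking this step as the case, 14.7 kcal/mol less 0.8 kcal/mol is 13.9 kcal/mol; the calculation in the SMD model of acetonitrile gives 13.8 kcal/mol, and that leaves 0.1 kcal/mol, inside the margin; the barrier in the conductor-like model of acetonitrile, left as it is, lies 0.9 kcal/mol from the value computed in the SMD model of acetonitrile.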